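A: Start from the molecule itself, `[CH2:11]=[CH:5][CH2:7][O:8][c:1]1[cH:10][cH:2][cH:12][c:3](C2OCCO2)[cH:9]1`. O8 sits on the ring carbon C1 and carries a three-carbon chain, C7, C5, C11, that ends in a double bond. The ring carbons on either side of C1 are C9 and C10. C3 bears a five-membered ring with two oxygens, and C9 stands between C1 and C3.

B: So C9 has that substituted carbon as a neighbour, and C10 has C2, which bears only hydrogen. Where can C11 land?

A: On either of them. Here it lands on C9: `c1c[cH:12][c:3](C2OCCO2)[cH:9][c:1]1[O:8][CH2:7][CH:5]=[CH2:11]>>C1=C[CH:12]=[C:3](C2OCCO2)[C@H:9]([CH2:11][CH:5]=[CH2:7])[C:1]1=[O:8]`. C9-C11 forms and O8-C7 breaks in the same step. C1-O8 rises to a double bond, C7-C5 rises to a double bond, and C5-C11 drops to a single bond. In the ring, C3-C9 drops to a single bond and C12-C3 rises to a double bond. The chain now hangs from C11, with its double bond joining C5 to C7.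

B: And on C10?

A: Like this: `c1c(C2OCCO2)[cH:12][cH:2][cH:10][c:1]1[O:8][CH2:7][CH:5]=[CH2:11]>>C1=C(C2OCCO2)[CH:12]=[CH:2][C@H:10]([CH2:11][CH:5]=[CH2:7])[C:1]1=[O:8]`. There C10-C11 is the new bond and O8-C7 breaks again. C10-C2 drops to a single bond, and C2-C12 rises to a double bond.

B: Are those all the paths?

A: There are four. Each carbon has two paths with the same bonds, told apart by the shape of the transition state. At C9, path 4 is a boat and path 3 a chair. At C10, path 2 is a boat and path 1 a chair.

B: Then three questions. How far have the two changing bonds come on each path? How high is each barrier? And what goes along with the barrier?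

A: One convention for the geometries: by bond order is meant the Wiberg bond order in the IAO basis, by charge the IAO charge, at B3LYP-D3(BJ)/def2-SVP. Path 4 shows 2.27 Å for C9-C11 and 2.19 Å for O8-C7 at the transition state of path 4, and at the transition state of path 4, C9-C11 is less advanced than O8-C7. Path 2 shows 2.27 Å for C10-C11 and 2.20 Å for O8-C7 at the transition state of path 2, and at the transition state of path 2, O8-C7 is further along than C10-C11.

B: The two chairs?

A: Path 1 shows 2.20 Å for C10-C11 and 2.12 Å for O8-C7 at the transition state of path 1, and O8-C7 is further along than C10-C11 at the transition state of path 1. Path 3 shows 2.21 Å for C9-C11 and 2.13 Å for O8-C7 at the transition state of path 3, and at the transition state of path 3, C9-C11 is less advanced than O8-C7. As for where the saddle point lies, the transition state is central in all four paths.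

B: Now the barriers. How high are they?

A: The setting, unless another is named: electronic energy, ωB97M-V/def2-TZVP//B3LYP-D3(BJ)/def2-SVP, the gas phase, with a barrier measured from the reactant at its lowest located minimum. In the calculation, in rising order of the barrier in electronic energy above the reactant at its lowest located minimum at ωB97M-V/def2-TZVP//B3LYP-D3(BJ)/def2-SVP in the gas phase: path 3, 39.6 kcal/mol, and path 1, 40.6 kcal/mol, about the same; path 4, 44.0 kcal/mol; path 2, 45.5 kcal/mol.

B: How do path 3 and path 1 stand to each other?

A: The barrier in electronic energy above the reactant at its lowest located minimum at ωB97M-V/def2-TZVP//B3LYP-D3(BJ)/def2-SVP in the gas phase of path 3 and that of path 1 lie 1.0 kcal/mol apart, which counts as about the same. Path 3 and path 1 lie too close to name a winner.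

B: And path 3 beside the two boats?

A: For path 4, the barrier in electronic energy above the reactant at its lowest located minimum at ωB97M-V/def2-TZVP//B3LYP-D3(BJ)/def2-SVP in the gas phase of path 3 lies 4.4 kcal/mol below that of path 4. For path 2, the barrier in electronic energy above the reactant at its lowest located minimum at ωB97M-V/def2-TZVP//B3LYP-D3(BJ)/def2-SVP in the gas phase of path 3 lies 5.9 kcal/mol below that of path 2.

B: What of the products, each with a carbonyl at C1 and the chain on C9 or C10?

A: In rising order of the reaction energy in electronic energy between the reactant and the product, each at its lowest located minimum at ωB97M-V/def2-TZVP//B3LYP-D3(BJ)/def2-SVP in the gas phase: path 3, 8.3 kcal/mol, and path 4, 8.3 kcal/mol, and path 1, 8.7 kcal/mol, and path 2, 8.7 kcal/mol, about the same.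

B: Back to the transition states, then. Where does the breaking bond stand on each path?

A: In rising order of the length of O8-C7 at the transition state: path 1, 2.12 Å, and path 3, 2.13 Å, about the same; path 4, 2.19 Å, and path 2, 2.20 Å, about the same.

B: Does the O8-C7 distance at the transition state go along with the barrier here?

A: Among the four paths, in every pair that differs in both, the lower barrier in electronic energy above the reactant at its lowest located minimum at ωB97M-V/def2-TZVP//B3LYP-D3(BJ)/def2-SVP in the gas phase goes with the shorter O8-C7 distance at the transition state; in one further pair the barrier differs though that distance does not.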